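On seeing `CC(C)[C:7]12N[N:9]1[C:1](C)=[CH:6]2`, the forecaster thought of a small nitrogen ring waiting to open. As drawn, C7 carries the isopropyl group and is bonded to N9, to the nitrogen that bears hydrogen, and to C6. N9 is bonded to that same nitrogen and to C1, which carries the methyl group and the double bond to C6. In the product `CC(C)[c:7]1[nH][n:9][c:1](C)[cH:6]1` one five-membered ring is left, made of C7, C6, C1, N9 and the nitrogen with its hydrogen. On the way there C7-N9 breaks, and that is the only bond of the drawing that is given up.

The forecaster reasoned that the electron pair of this bond would fold into the five-membered ring and join the double bond and the lone pair of the neighbouring nitrogen. It reasoned that the product should therefore lie a long way below the reactant in energy. The forecaster judged the breaking bond to be weak, and it thought that conjugation growing across C7, C6, C1 and N9 would steady the system as the bond stretched. The isopropyl group was expected to help by supporting positive character on C7. From these points the forecaster inferred a middling climb. It argued further that so much released energy should push the saddle point toward the reactant side, so that the bond would need only a limited stretch and the rest of the skeleton would still look like the bicycle.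

Now to the geometry that the calculation delivers. The optimised reactant has C7-N9 at 1.46 Å at the reactant end of the path. At the saddle point, which carries a single imaginary frequency of 796i cm-1, the same contact appears as C7-N9 at 1.90 Å at the transition state. On this distance, the forecast of 2.00 Å for C7-N9 came out 0.10 Å too long, which counts as a hit.

The next question is what the stretch costs. A word on conventions is needed at this point: unless something else is named, an energy here is an electronic energy at ωB97M-V/def2-TZVP on geometries from B3LYP-D3(BJ)/def2-SVP in the gas phase, and a barrier is counted from the minimum at the reactant end of the path. The opening of the three-membered ring comes with a barrier of 25.0 kcal/mol in electronic energy above the minimum at the reactant end of the path at ωB97M-V/def2-TZVP//B3LYP-D3(BJ)/def2-SVP in the gas phase. The blind forecast of 20.0 kcal/mol for the barrier in electronic energy above the minimum at the reactant end of the path at ωB97M-V/def2-TZVP//B3LYP-D3(BJ)/def2-SVP in the gas phase came out 5.0 kcal/mol too low. Beyond the saddle point lies the pyrazole, with a reaction energy in electronic energy between the minima at the two ends of the path at ωB97M-V/def2-TZVP//B3LYP-D3(BJ)/def2-SVP in the gas phase that comes to -75.8 kcal/mol.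

What remains is how much of the bonding has changed by the time the top is reached. For the quantities used here, the charges are IAO charges and the bond orders are of Wiberg's kind, in the IAO basis, at B3LYP-D3(BJ)/def2-SVP. The breaking contact shows a C7-N9 bond order of 0.46 at the transition state, and C7-N9 has made 61% of its change in bond order. Around the ring the computed structure has a C7-C6 bond order of 1.00, a C1-C6 bond order of 1.62 and a C1-N9 bond order of 1.16. As for the course of the events, along the path the bonds change in one stage. Where the saddle point sits on the path: the blind forecast that the transition state would be early does not hold: the saddle point is late.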